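The cyano member: `N#C[C:2](C#N)=[CH:7][CH2:6][N:3]=[N+:9]=[N-:5]>>N#C[C:2](C#N)([CH:7]=[CH2:6])[N:5]=[N+:9]=[N-:3]`. The 2-furyl member: `c1coc([C:2](c2ccco2)=[CH:7][CH2:6][N:3]=[N+:9]=[N-:5])c1>>c1coc([C:2](c2ccco2)([N:5]=[N+:9]=[N-:3])[CH:7]=[CH2:6])c1`.

Read from left to right, both reactions drawn here are of one class: each is a [3,3]-sigmatropic shift of an allylic azide (Winstein rearrangement).

What stays the same in both reactions: a chain of three carbons, C6, C7 and C2, with an azide on the C6 end. C6 is a methylene, C7 carries one hydrogen, and a double bond joins C7 and C2. The azide is three nitrogens in a row: N3 on C6, N9 in the middle, N5 at the free end.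

In both reactions N5-C2 forms and N3-C6 breaks, in the same step. C7-C2 drops to a single bond and C6-C7 rises to a double bond. The three nitrogens are still in a row in the product, now attached through N5, with N3 as the free end.

The one thing changed sits on C2, and it is there twice: the cyano member has two cyano groups on that carbon, the 2-furyl member two 2-furyl groups. C2 is an atom that gains a bond, so the varied groups stand directly on a reacting atom. A 2-furyl group is a five-membered ring with one oxygen, attached through the ring carbon next to that oxygen.

Each product is an isomer of its reactant. C2 now carries four groups: the azide, a vinyl group made of C7 and C6 with a methylene end, and the two varied groups.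

The kind of energy and the medium stay the same throughout: electronic energy, in the gas phase; no lower barrier is named where the two lie within 1.0 kcal/mol; both members' barriers are counted from the reactant at its lowest located minimum; each structure is the one optimised at B3LYP-D3(BJ)/def2-SVP, whatever the level of its energy.

The cyano member comes to a barrier of 36.3 kcal/mol at M06-2X/def2-TZVP, the 2-furyl member to one of 32.9 kcal/mol, a gap of 3.4 kcal/mol with the 2-furyl member as the lower.

At ωB97M-V/def2-TZVP the calculation gives 35.2 kcal/mol for the cyano member and 31.8 kcal/mol for the 2-furyl member: the 2-furyl member has the lower barrier, by 3.4 kcal/mol.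

Going from M06-2X/def2-TZVP to ωB97M-V/def2-TZVP, the barrier of the cyano member moves by -1.1 kcal/mol, that of the 2-furyl member by -1.1 kcal/mol; the gap, the 2-furyl member's barrier less the cyano member's, stays at -3.4 kcal/mol: unchanged to the tenth.

Over 106 counted pairs, made of 82 reactions of this class, the same change of level moves a barrier by 0.9 kcal/mol in the median and a pair's gap by 0.3 kcal/mol, sizes without sign; eight of ten gaps move by 0.4 kcal/mol or less; of the 88 pairs whose gap is called at M06-2X/def2-TZVP, the order at ωB97M-V/def2-TZVP is the same in 88, the reverse in none and too close to call in none; this pair is among those counted.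

Should a further pair of this class come up, the gap at M06-2X/def2-TZVP carries over to ωB97M-V/def2-TZVP as it is, within 0.4 kcal/mol in eight cases of ten; a barrier by itself moves by 0.9 kcal/mol in the median, at least twice as far as a gap (0.3 kcal/mol); how true either level is lies outside these numbers.

With 0.0 kcal/mol, the move of this pair's gap lies within the allowance of 0.4 kcal/mol; the 2-furyl member has the lower barrier at M06-2X/def2-TZVP and at ωB97M-V/def2-TZVP alike: the order holds.

How often such an estimate holds was counted on some computed cases of the class; for further cases it may hold less often.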